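The bonds to look at in `N[CH:5]1[CH2:1][O:9][CH:4]1O>>N/[CH:5]=[CH:4]\O.[O:9]=[CH2:1]` are C5-C1, C4-O9, C4-C5 and C1-O9. The bonds that change in this step: a carbon-carbon bond breaks, a carbon-oxygen bond breaks, a carbon-carbon single bond becomes a double bond and a carbon-oxygen single bond becomes a double bond; the members of its class, steps that start from one molecule, drawn from two public data sets and recomputed here, share this pattern. The class takes in which changing bonds share an atom and leaves out all else in a structure; in size the members go up to 9 non-hydrogen atoms.

The reactant is a single saturated molecule, an oxetane: a ring of four atoms that runs C5, C1, O9, C4 and back to C5. Three of the ring atoms are carbons, and O9 is the ring oxygen. C5 carries an amino group and one hydrogen. C4 carries a hydroxyl group and one hydrogen, and its bond to the ring oxygen gives this carbon two oxygens. C1 is the methylene of the ring, with two hydrogens. C4 and C5 are neighbours in the ring, and so are C1 and O9. C5-C1 breaks and C4-O9 breaks, so the ring opens into two fragments. C4-C5 rises to a double bond, and C1-O9 rises to a double bond. One product is a two-carbon enol with the amino group on C5 and the hydroxyl group on C4, drawn cis across its new double bond. The other product is formaldehyde, made of C1 and O9. At the saddle point, C1, C4, C5 and O9 form a ring of four atoms.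

In this class one molecule passes through the saddle point; level, geometries and harmonic frequencies: B3LYP-D3(BJ)/def2-SVP; an ideal gas, 298.15 K, 1 atm; barriers count from the minimum at the reactant end of the path. From electronic to Gibbs free energy a barrier adds three changes: zero-point energy, thermal enthalpy, and entropy times minus the temperature. -3.3 kcal/mol: that is the correction of this step, whose barrier is 58.5 kcal/mol in electronic energy and 55.2 kcal/mol in free energy. The entropy term alone comes to -0.5 kcal/mol: a single molecule keeps its translation and nearly all its rotation on the way to the saddle point. Four in five of 90 counted steps of the class show a correction from -4.6 kcal/mol to -2.7 kcal/mol, median -3.5 kcal/mol; this step's correction lies inside that range. Taking 3.5 kcal/mol off the electronic barrier of each of these steps gave the one in free energy to within 1.1 kcal/mol in at least four cases in five: the margin to keep. The rule's answer for this step is 55.0 kcal/mol, the calculated barrier 55.2 kcal/mol; they part by 0.2 kcal/mol: inside the margin.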